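Which groups sit at the reacting atoms? In `C/[CH:4]=[CH:3]\N` an amino group stands on C3 and a methyl group on C4, and a double bond joins the two. In `C=[CH:7][N:9](C)C` a dimethylamino group, with N9 as its nitrogen, stands on C7, and C7 carries a terminal methylene group through a double bond. The step as drawn is `C/[CH:4]=[CH:3]\N.C=[CH:7][N:9](C)C>>C=[CH:7][CH:4](C)[CH:3](N)[N:9](C)C`. The bonds that change in this step: a carbon-carbon bond forms, a carbon-nitrogen bond forms, a carbon-nitrogen bond breaks and a carbon-carbon double bond becomes a single bond; the members of its class, steps that start from two molecules, drawn from a public data set and recomputed here, share this pattern. Of a structure only the changing bonds, and which of them have an atom in common, decide on membership; 10 non-hydrogen atoms is the largest member's size.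

Which bonds change between these atoms? The bond C7-C4 forms, joining the two molecules through carbon, and N9-C3 forms, joining them through nitrogen. N9-C7 breaks, which takes the dimethylamino group off C7, and C3-C4 drops to a single bond. At the saddle point C3, C4, C7 and N9 form a ring of four atoms.

What is new in the product? In `C=[CH:7][CH:4](C)[CH:3](N)[N:9](C)C` C3 bears the amino group and the dimethylamino group on one carbon, along with a hydrogen and C4. C4 bears the methyl group, a hydrogen and C7, and C7 now belongs to a vinyl group attached to C4.

Gas phase, electronic energies, barriers from the separated molecules; the geometries come from B3LYP-D3(BJ)/def2-SVP. At M06-2X/def2-TZVP this step's barrier is 58.3 kcal/mol, at ωB97M-V/def2-TZVP 57.4 kcal/mol: a move by -0.9 kcal/mol. The class's own record, 217 steps computed alike: a median move of -0.9 kcal/mol, eight of ten from -2.0 kcal/mol to +0.2 kcal/mol: this step lies inside that span. Here the allowance outweighs the class's median move, -0.9 kcal/mol; for a next step of this class computed alike, add the class's median to its barrier at M06-2X/def2-TZVP and allow 1.1 kcal/mol either way for the barrier at ωB97M-V/def2-TZVP: in the class itself that held for eight of ten or more of the steps. Left as it stands, this step's 58.3 kcal/mol at M06-2X/def2-TZVP lies 0.9 kcal/mol from its barrier at ωB97M-V/def2-TZVP; once the median is added the distance is 0.0 kcal/mol (the sum: 57.4 kcal/mol): within the allowance. This step belongs to the 217 steps counted.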